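How high is the barrier for this step, and how far does the number differ from level to level?

Let us start with the structures, before any number. Here is the step as drawn: `FC(F)(F)[C:1](/[CH:4]=[CH:3]/CCC[CH:7]=[CH2:8])=[CH2:6]>>FC(F)(F)[C:1]1=[CH:4][C@H:3]2CCC[C@@H:7]2[CH2:8][CH2:6]1`. The trifluoromethyl group sits on C1, which is doubly bonded to the methylene end C6 and singly bonded to C4. C4 and C3 each carry one hydrogen and are joined by a double bond. From C3 a chain of three methylene groups runs to C7, and C7 is doubly bonded to the second methylene end, C8. Comparing the two sides, C3-C7 and C6-C8 are new bonds. C1-C6, C7-C8 and C3-C4 each drop to a single bond, and C4-C1 rises to a double bond. The product as drawn has a six-membered ring of C1, C4, C3, C7, C8 and C6, and a five-membered ring of C3, C7 and the three methylene carbons. As drawn, from left to right, this step is an intramolecular Diels-Alder reaction.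

Two questions are open now. How high is the barrier at the level where the geometries were found? And what do other levels give for the barrier and the reaction energy on those same geometries?

The saddle point and the minima on both sides were optimised at B3LYP-D3(BJ)/def2-SVP, and the optimised saddle point has a trans ring fusion. Every other level you meet below is a single point on those geometries. For what comes, this is the setting, unless another is named: electronic energy, B3LYP-D3(BJ)/def2-SVP, the gas phase, with a barrier measured from the reactant at its lowest located minimum.

The calculation finds a 20.7 kcal/mol barrier at B3LYP-D3(BJ)/def2-SVP in the gas phase, in electronic energy, above the reactant at its lowest located minimum. Across the whole step there is a -35.8 kcal/mol reaction energy at B3LYP-D3(BJ)/def2-SVP in the gas phase, in electronic energy, between the reactant and the product, each at its lowest located minimum.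

Now change the functional and keep the basis set. A single point on the same geometries yields an 18.4 kcal/mol barrier at PBE0-D3(BJ)/def2-SVP//B3LYP-D3(BJ)/def2-SVP in the gas phase, in electronic energy, above the reactant at its lowest located minimum. For the whole step, the same single point yields a -46.6 kcal/mol reaction energy at PBE0-D3(BJ)/def2-SVP//B3LYP-D3(BJ)/def2-SVP in the gas phase, in electronic energy, between the reactant and the product, each at its lowest located minimum. What is the shift in the barrier? Set against B3LYP-D3(BJ)/def2-SVP, PBE0-D3(BJ)/def2-SVP//B3LYP-D3(BJ)/def2-SVP lowers the barrier, counted from the reactant at its lowest located minimum, by 2.3 kcal/mol; both barriers are in electronic energy in the gas phase.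

Last comes a different functional with a different basis set, again as a single point on the same geometries. This single point yields a 25.4 kcal/mol barrier at M06-2X/def2-TZVP//B3LYP-D3(BJ)/def2-SVP in the gas phase, in electronic energy, above the reactant at its lowest located minimum. Across the whole step it gives a -35.4 kcal/mol reaction energy at M06-2X/def2-TZVP//B3LYP-D3(BJ)/def2-SVP in the gas phase, in electronic energy, between the reactant and the product, each at its lowest located minimum. And the shift in the barrier? Set against B3LYP-D3(BJ)/def2-SVP, M06-2X/def2-TZVP//B3LYP-D3(BJ)/def2-SVP raises the barrier, counted from the reactant at its lowest located minimum, by 4.7 kcal/mol; both barriers are in electronic energy in the gas phase.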